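On the left of `C[C:2](C)=[S+:8][O-:5].CC[C:7]#[CH:9]>>CC[C:7]1=[CH:9][O:5][S:8][C:2]1(C)C`, C2 carries two methyl groups and a double bond to S8, and S8 bears O5, with a formal positive charge on sulfur and a formal negative charge on oxygen. In the other partner, a triple bond joins C7, which carries an ethyl group, to C9, which carries a hydrogen. The step drawn here, read from left to right, is a 1,3-dipolar cycloaddition of a sulfine (a thiocarbonyl oxide) to an alkyne. Two bonds form, C2-C7 and O5-C9. C2-S8 drops to a single bond. The product is a five-membered ring with one carbon-carbon double bond, and both formal charges are gone.

From the structures one would expect the two methyl groups on C2 and the ethyl group on C7 to meet at the forming carbon-carbon bond, while the oxygen end should reach C9 easily. The forecaster assumed that the unpolarized alkyne would give no electronic boost, and it reasoned that the linear unit would have to bend. The forecaster judged the sulfine to be a moderately reactive dipole. Two new sigma bonds in place of two pi bonds should make the step clearly downhill. The forecaster thought that the weak sulfur-oxygen single bond in the ring would cost part of that gain, and it expected the lost dipolar stabilization to do the same.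

For the numbers that now come, what follows is electronic energy at ωB97M-V/def2-TZVP on geometries from B3LYP-D3(BJ)/def2-SVP in the gas phase wherever nothing else is named, with each barrier counted from the separated molecules. The climb to the saddle point comes out as a barrier of 26.0 kcal/mol in electronic energy above the separated molecules at ωB97M-V/def2-TZVP//B3LYP-D3(BJ)/def2-SVP in the gas phase. The blind forecast of 23.0 kcal/mol for the barrier in electronic energy above the separated molecules at ωB97M-V/def2-TZVP//B3LYP-D3(BJ)/def2-SVP in the gas phase lies 3.0 kcal/mol under the calculated value. The complex of the two partners offers a second starting point, and the calculation has a barrier of 30.3 kcal/mol in electronic energy above the complex of the two partners at ωB97M-V/def2-TZVP//B3LYP-D3(BJ)/def2-SVP in the gas phase.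

Other levels can be tried on the same structures. Keeping the structures of the saddle point and of the minima on both sides as B3LYP-D3(BJ)/def2-SVP gave them, the barrier in electronic energy above the separated molecules in the gas phase is 16.1 kcal/mol at B3LYP-D3(BJ)/def2-SVP, 26.5 kcal/mol at M06-2X/def2-TZVP, 23.2 kcal/mol at ωB97X-D/6-311+G(d,p) and 26.0 kcal/mol at ωB97M-V/def2-TZVP. Going from B3LYP-D3(BJ)/def2-SVP to M06-2X/def2-TZVP//B3LYP-D3(BJ)/def2-SVP, in electronic energy in the gas phase, raises the barrier, counted from the separated molecules, by 10.4 kcal/mol, and going from B3LYP-D3(BJ)/def2-SVP to ωB97X-D/6-311+G(d,p)//B3LYP-D3(BJ)/def2-SVP, in electronic energy in the gas phase, raises the barrier, counted from the separated molecules, by 7.1 kcal/mol.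

Going from the gas phase to a conductor-like polarizable continuum model of toluene at B3LYP-D3(BJ)/def2-SVP, in electronic energy, raises the barrier, counted from the separated molecules, by 1.8 kcal/mol, and going from the gas phase to the SMD (solvation model based on density) continuum model of toluene at B3LYP-D3(BJ)/def2-SVP, in electronic energy, raises the barrier, counted from the separated molecules, by 2.1 kcal/mol. Going from the gas phase to a conductor-like polarizable continuum model of acetonitrile at B3LYP-D3(BJ)/def2-SVP, in electronic energy, raises the barrier, counted from the separated molecules, by 3.2 kcal/mol, and going from the gas phase to the SMD (solvation model based on density) continuum model of acetonitrile at B3LYP-D3(BJ)/def2-SVP, in electronic energy, raises the barrier, counted from the separated molecules, by 3.0 kcal/mol.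

The last question is where the step leads. The path ends with a -41.2 kcal/mol reaction energy in electronic energy between the minima at the two ends of the path at ωB97M-V/def2-TZVP//B3LYP-D3(BJ)/def2-SVP in the gas phase. It also carries a -50.0 kcal/mol reaction energy in electronic energy between the minima at the two ends of the path at B3LYP-D3(BJ)/def2-SVP in the gas phase. The separate molecules give a -45.5 kcal/mol reaction energy in electronic energy between the separate, relaxed molecules of the two sides at ωB97M-V/def2-TZVP//B3LYP-D3(BJ)/def2-SVP in the gas phase. On the reaction energy, the blind forecast of -28.0 kcal/mol for the reaction energy in electronic energy between the separate, relaxed molecules of the two sides at ωB97M-V/def2-TZVP//B3LYP-D3(BJ)/def2-SVP in the gas phase lies 17.5 kcal/mol over the calculated value.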